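The four-membered ring of `O=[C:2]1[CH2:5][C@@H:7](C2CC2)[CH2:8]1` carries a carbonyl oxygen on C2 and a cyclopropyl group on C7, and C5 and C8 are methylene carbons, each bonded to both C2 and C7. The reaction as drawn is `O=[C:2]1[CH2:5][C@@H:7](C2CC2)[CH2:8]1>>O=[C:2]=[CH2:5].C1CC1[CH:7]=[CH2:8]`. As drawn, from left to right, this step is a [2+2] cycloreversion of a cyclobutanone to a ketene and an alkene. The ketene `O=[C:2]=[CH2:5]` takes C2 and C5, and the alkene `C1CC1[CH:7]=[CH2:8]` takes C7 and C8. Two ring bonds break: C5-C7 and C8-C2. C5-C2 rises to a double bond, and C2 becomes the central carbon of the ketene, flanked by C5 and the oxygen. C7-C8 also rises to a double bond; C8 is a terminal methylene carbon of the alkene, and C7 carries one hydrogen. No pair of atoms that was unbonded in the ring becomes bonded on the product side. Each reaction energy is taken between the separate, relaxed molecules of the two sides; the geometries come from B3LYP-D3(BJ)/def2-SVP and stay the same at both levels; the energies are electronic, in the gas phase. For this step the calculation gives a reaction energy of 25.6 kcal/mol at B3LYP-D3(BJ)/def2-SVP and of 19.1 kcal/mol at B3LYP-D3(BJ)/def2-TZVP: the reaction energy shifts by -6.5 kcal/mol. In this class, with 53 steps counted, the shift has its median at -6.6 kcal/mol; -7.3 kcal/mol to -6.1 kcal/mol holds eight of ten; this step is among those counted and lies inside that span. For a further step of this class, the class's rule gives its reaction energy at B3LYP-D3(BJ)/def2-TZVP as the one at B3LYP-D3(BJ)/def2-SVP less 6.6 kcal/mol, allowing 0.7 kcal/mol (how far the span above reaches from its median); it is the shift's spread that the margin measures: how near either level comes to the true value is another matter. On this step: 25.6 kcal/mol less 6.6 kcal/mol gives 19.0 kcal/mol; the value computed at B3LYP-D3(BJ)/def2-TZVP is 19.1 kcal/mol, 0.1 kcal/mol away, inside the margin.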